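`O=[N+]([O-])/[CH:9]=[CH:2]/[CH:1]=[CH2:3].O=C/[CH:8]=[CH:4]/C(F)(F)F>>O=C[C@@H:8]1[CH2:3][CH:1]=[CH:2][C@H:9]([N+](=O)[O-])[C@H:4]1C(F)(F)F`

`C/[CH:9]=[CH:2]/[CH:1]=[CH2:3].O=C/[CH:8]=[CH:4]/C(F)(F)F>>C[C@H:9]1[CH:2]=[CH:1][CH2:3][C@@H:8](C=O)[C@@H:4]1C(F)(F)F`

The two reactions shown share their class: either one, taken from left to right as drawn, is a Diels-Alder reaction.

The nitro member and the methyl member share one molecule on the left-hand side: it has the double bond C8-C4, with a formyl group on C8 and a trifluoromethyl group on C4. The second left-hand molecule in each member is a chain of four carbons in the sequence C3, C1, C2, C9, with double bonds at C3-C1 and C2-C9 and with C3 as a terminal methylene carbon. The right-hand side of each member holds a single molecule, built on a six-membered carbon ring through C3, C1, C2, C9, C4 and C8. Two bonds form, C3-C8 and C9-C4, and each joins the two left-hand molecules. C3-C1, C2-C9 and C8-C4 each drops to a single bond, and C1-C2 rises to a double bond. The one group that differs stands on C9: a nitro group in the nitro member, a methyl group in the methyl member. On the left-hand side, C9 is an end of the chain and an atom of the double bond C2-C9, which places the group directly on an atom whose bonds change. On the right-hand side the group stands on that same atom, a ring carbon bonded to C2 and C4, at one end of the new bond C9-C4.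

Right-hand side less left-hand side, taken between the separate, relaxed molecules of the two sides: that is either member's reaction energy; reaction energies are ranked with their signs, the more negative being the lower, and not ranked at 1.0 kcal/mol or less apart; reactants and products keep the structures optimised at B3LYP-D3(BJ)/def2-SVP, where their harmonic frequencies are computed as well; only the kind of energy changes; level and medium stay B3LYP-D3(BJ)/def2-SVP and the gas phase; free energy is meant at 298.15 K, with each molecule as an ideal gas at 1 atm; two molecules end as one in both reactions: translation and rotation are given up for vibration, a loss of entropy that the free energy counts and the electronic energy does not.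

In electronic energy, -46.8 kcal/mol is computed as the reaction energy of the nitro member, -45.8 kcal/mol as that of the methyl member; with a difference of 1.0 kcal/mol no lower member is named.

In free energy the reaction energy of the nitro member is -27.0 kcal/mol and that of the methyl member -25.8 kcal/mol; the two differ by 1.2 kcal/mol, with the nitro member the lower.

On paper, the methyl member's reaction forwards and the nitro member's backwards add up to an exchange, whose energy is the methyl member's reaction energy less the nitro member's.

Between electronic energy and free energy the shifts in reaction energy are +19.8 kcal/mol for the nitro member, +20.0 kcal/mol for the methyl member; that takes the difference from +1.0 kcal/mol to +1.2 kcal/mol: a change of 0.2 kcal/mol.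

Within the class (3,577 counted pairs from 3,821 reactions), a reaction energy shifts by 18.9 kcal/mol in the median, a difference by 0.4 kcal/mol (sizes only); eight in ten differences change by 0.8 kcal/mol at most; a lower member can be named in electronic energy in 2,301 pairs: in free energy the same member is lower in 2,071, the other in none, and the call is too close in 230; this pair was itself counted.

On a further pair from this class, carry the difference in electronic energy over unchanged; eight times out of ten the difference in free energy lies within 0.8 kcal/mol of that; the lower member stays the lower in 2,071 of 2,301 pairs that can be ranked; for a single reaction energy the median shift is 18.9 kcal/mol, two times the difference's 0.4 kcal/mol or more; the 0.8 kcal/mol reflects how the differences scatter, not how accurate the harmonic treatment is.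

This pair: a change of 0.2 kcal/mol in the difference, within the 0.8 kcal/mol that covers eight pairs in ten; the call is too close in electronic energy; in free energy the lower reaction energy belongs to the nitro member.

How often such an estimate holds was counted on some computed cases of the class; for further cases it may hold less often.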